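`CC[N+:7](=[CH2:2])[O-:6].CO/[CH:8]=[CH:4]/C>>CC[N:7]1[CH2:2][C@@H:4](C)[C@H:8](OC)[O:6]1`

`CC[N+:7](=[CH2:2])[O-:6].C/[CH:4]=[CH:8]/C>>CC[N:7]1[CH2:2][C@@H:4](C)[C@H:8](C)[O:6]1`

Read from left to right, both reactions drawn here are of one class: each is a 1,3-dipolar cycloaddition of a nitrone to an alkene.

The nitrone is the same molecule in the methoxy member and the methyl member: the methylene carbon C2 is double-bonded to N7, and N7 carries a formal positive charge, an ethyl group and O6, which carries a formal negative charge. The partner in each member is an open-chain alkene, with its double bond between C4 and C8 and a methyl group on C4. In both reactions two bonds form: C2-C4 forms between the methylene carbon and the alkene carbon C4, and O6-C8 forms between the nitrone oxygen and the alkene carbon C8. No bond is drawn as breaking outright; C2-N7 drops to a single bond, and C4-C8 drops to a single bond. The one group that is changed stands on C8: the methoxy member has a methoxy group there, bonded through its oxygen, and the methyl member has a methyl group. C8 is one end of the new bond O6-C8, so the changed group sits directly on a reacting atom. Each product is a saturated five-membered ring of N7, C2, C4, C8 and O6, and it keeps the ethyl group on N7 and the substituents on C4 and C8.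

Gaps of 1.0 kcal/mol or less are left uncalled; one set of geometries, from the gas phase, serves both media; the kind of energy and the level stay the same throughout: electronic energy, at B3LYP-D3(BJ)/def2-SVP; either member's barrier starts from the separated molecules. In the gas phase the barrier is 6.5 kcal/mol for the methoxy member and 8.3 kcal/mol for the methyl member; between the two lies a gap of 1.8 kcal/mol, the methoxy member being the lower. In a conductor-like polarizable continuum model of acetonitrile, the methoxy member has a barrier of 9.7 kcal/mol and the methyl member one of 11.1 kcal/mol, a gap of 1.4 kcal/mol with the methoxy member as the lower. With the change of medium the methoxy member's barrier moves by +3.2 kcal/mol and the methyl member's by +2.8 kcal/mol; the gap between the two, counted as the methyl member's barrier less the methoxy member's, changes from +1.8 kcal/mol to +1.4 kcal/mol, by 0.4 kcal/mol. For the 211 pairs counted in this class, which 286 reactions make up, the same change of medium moves a barrier by 3.0 kcal/mol in the median and a pair's gap by 0.5 kcal/mol, sizes without sign; eight of ten gaps move by 1.0 kcal/mol or less; of the 136 pairs whose gap is called in the gas phase, the order in the conductor-like model of acetonitrile is the same in 115, the reverse in 2 and too close to call in 19; this pair is one of those counted. With a further pair of the class in view, the gap in the conductor-like model of acetonitrile is estimated as the gap in the gas phase, plus or minus 1.0 kcal/mol in eight cases of ten; a barrier by itself moves by 3.0 kcal/mol in the median, at least twice as far as a gap (0.5 kcal/mol); how true the continuum model is lies outside these numbers. Worked on this pair: a move of 0.4 kcal/mol, within the allowance of 1.0 kcal/mol; the order of the two holds, with the methoxy member the lower in the gas phase as in the conductor-like model of acetonitrile.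

How often such an estimate holds was counted on some computed cases of the class; for further cases it may hold less often.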